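Start with the groups on the reacting atoms, as you see them in this drawing: `COC(=O)C[C:4](C)([CH3:1])[Se@:2](C)=[O:8]>>COC(=O)C[C:4](C)=[CH2:1].C[Se:2][OH:8]`. As drawn, from left to right, this step is a selenoxide syn elimination. What sits on C4? Four partners: Se2, the methyl carbon C1 that carries H1, a second methyl group, and a methylene group that leads to the methyl ester group. And on Se2? Three partners: C4, a methyl group and O8, with O8 drawn by a double bond, and the drawing marks Se2 as a stereocentre. What stands on the right? Two molecules: the alkene ester `[CH2:1]=[C:4](C)CC(=O)OC`, and `C[Se:2][OH:8]`, in which Se2 carries its methyl group and O8. Which bonds change? H1 passes from C1 to O8: H1-C1 breaks and H1-O8 forms. C4-Se2 breaks too, and C1-C4 rises to a double bond. The selenium-oxygen bond, drawn double in the reactant, is drawn single in the product, where O8 carries the former H1. Every barrier is taken from the reactant at its lowest located minimum; the barriers told here are electronic energies, all at B3LYP-D3(BJ)/def2-SVP; no structure was relaxed in a solvent model: each such model acts on the gas-phase geometries as they are. In a conductor-like polarizable continuum model of acetonitrile this step's barrier is 19.5 kcal/mol; in the SMD (solvation model based on density) continuum model of acetonitrile it is 18.9 kcal/mol: a change of -0.6 kcal/mol. Looking at all 148 counted steps of this class, the median shift of the barrier is -0.4 kcal/mol; eight of ten lie between -0.7 kcal/mol and -0.1 kcal/mol; this step, itself not counted, lies within that span. Should a further step of the class come up, take 0.4 kcal/mol off the value in the conductor-like model of acetonitrile, and the result estimates that step's barrier in the SMD model of acetonitrile, in most cases within 0.3 kcal/mol (so far does the span reach from its median); the margin tells how well the one model's barrier can stand in for the other's, nothing on either model's accuracy; at 0.3 kcal/mol the margin is over half of the median's 0.4 kcal/mol: the rule says which way the barrier shifts rather than how far. Worked through for this step, 19.5 kcal/mol less 0.4 kcal/mol equals 19.1 kcal/mol; the calculation in the SMD model of acetonitrile gives 18.9 kcal/mol; the gap, 0.2 kcal/mol, lies inside the margin; without the 0.4 kcal/mol of the rule the gap is 0.6 kcal/mol.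

How often such an estimate holds was counted on some computed cases of the class; for further cases it may hold less often.

On the same geometries the more reliable ωB97M-V/def2-TZVP puts this step's gas-phase barrier 7.8 kcal/mol higher than B3LYP-D3(BJ)/def2-SVP does.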